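When these two molecules join into a ring, do both new bonds grow at the same pace?

Let us start from the drawing, `O=[C:2]=[C:5](F)F.c1cc([C:6]#[CH:9])co1>>O=[C:2]1[C:5](F)(F)[C:6](c2ccoc2)=[CH:9]1`. On the left, C2 carries the oxygen and is double-bonded to C5, and C5 carries two fluorines. C6 and C9 are joined by a triple bond; C6 bears a five-membered ring containing oxygen, and C9 bears one hydrogen. As drawn, from left to right, this step is a [2+2] cycloaddition of a ketene with an alkyne to a cyclobutenone. Partner A is `O=[C:2]=[C:5](F)F`, which bears C2 and C5, and partner B is `[CH:9]#[C:6]c1ccoc1`, which bears C6 and C9.

Now read across the arrow. C5-C6 forms and C2-C9 forms. C5-C2 drops to a single bond, and C9-C6 drops to a double bond. The product holds a four-membered ring, with the oxygen and the two fluorines still in place. That leaves several open questions. How far has each new bond come at the saddle point? Which partner hands electrons to the other? What does reshaping each partner cost, and how high is the climb?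

One convention before we look: the bond orders are of Wiberg's kind, in the IAO basis and the charges are IAO charges, at B3LYP-D3(BJ)/def2-SVP. The optimised saddle point, with a single imaginary frequency of 286i cm-1, has 2.92 Å for C5-C6 and 2.07 Å for C2-C9 at the transition state. Those distances stand beside a C5-C6 distance of 1.52 Å at the product end of the path and a C2-C9 distance of 1.49 Å. Turning to the bond orders, the bond order of C5-C6 at the transition state, 0.05, is smaller than that of C2-C9, 0.30. Counted as progress, C5-C6 has covered 5% of the way to its product bond order at the transition state, and C2-C9 has covered 28% of the way to its product bond order. This is an early transition state. For your question, along the path C2-C9 changes before C5-C6. The path runs in two stages through a single transition state, with no minimum between them.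

Now the electrons. Partner B has given up 0.20 e of charge at the transition state, and partner A has taken up 0.20 e of charge at the transition state.

Energies come next, and the level is ωB97M-V/def2-TZVP//B3LYP-D3(BJ)/def2-SVP in the gas phase, the energies are given in electronic energy and a barrier is counted from the separated molecules, unless something else is named. Each partner has to bend on its way to the saddle point. In the calculation, the electronic distortion energy of partner B at B3LYP-D3(BJ)/def2-SVP in the gas phase, 2.6 kcal/mol, is smaller than that of partner A, 11.2 kcal/mol. The two bent partners then meet with an electronic interaction energy of -13.8 kcal/mol between the two distorted partners at the transition state at B3LYP-D3(BJ)/def2-SVP in the gas phase.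

How high is the climb itself? The calculation gives a 5.5 kcal/mol barrier at ωB97M-V/def2-TZVP//B3LYP-D3(BJ)/def2-SVP in the gas phase, in electronic energy, above the separated molecules. And where does the path end? Across the step, the two sides stand apart by a -75.8 kcal/mol reaction energy at ωB97M-V/def2-TZVP//B3LYP-D3(BJ)/def2-SVP in the gas phase, in electronic energy, between the separate, relaxed molecules of the two sides.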